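The one bond to be broken in `C[C@@:8]1(c2ccncc2)[CH:2]=[CH:7][O:1]1>>C/[C:8](c1ccncc1)=[CH:2]/[CH:7]=[O:1]` is O1-C8, and no bond forms between atoms that are apart in the reactant; the other three changes, at O1-C7, C2-C8 and C7-C2, are changes of order between atoms that stay joined.

The step drawn here, read from left to right, is a four-electron ring opening of a 2H-oxete.

The reactant is a four-membered ring of one oxygen and three carbons, closed through O1, C7, C2 and C8 in that sequence. C7 and C2 each carry one hydrogen and are joined by the ring's double bond, so O1 is attached to an alkene carbon on one side and to a saturated carbon on the other. C8 is that saturated carbon. Besides its two ring bonds to O1 and C2, it bears a methyl group and a pyridine ring, attached through the ring carbon opposite the pyridine nitrogen. These four different substituents make C8 a stereocentre, and one configuration is drawn. No formal charge appears on either side of the drawn reaction.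

In the product the ring is gone and an open chain stands in its place. C7-C2 drops to a single bond. O1-C7 rises to a double bond, which makes C7 an aldehyde carbon that keeps its hydrogen. C2-C8 rises to a double bond, which leaves C2 with its hydrogen and C8 with the methyl group and the pyridine ring. C8 is no longer a stereocentre, and the new alkene is drawn with C7 trans to the methyl group and cis to the pyridine ring.

Geometries from B3LYP-D3(BJ)/def2-SVP; on them electronic energies in the gas phase, barriers from the reactant at its lowest located minimum. This step's barrier is 22.7 kcal/mol at B3LYP-D3(BJ)/def2-SVP and 20.4 kcal/mol at B3LYP-D3(BJ)/def2-TZVP: it moves by -2.3 kcal/mol. The 206 steps of its class computed alike show -1.8 kcal/mol in the median for that change, eight of ten between -2.4 kcal/mol and -1.3 kcal/mol: this step lies inside that span. In eight of ten or more of these steps the class's median, added to the barrier at B3LYP-D3(BJ)/def2-SVP, gave the barrier at B3LYP-D3(BJ)/def2-TZVP to within 0.6 kcal/mol: on a next step of the class computed alike allow for that much. Held against this step: the sum, 20.9 kcal/mol, lies 0.5 kcal/mol from the barrier at B3LYP-D3(BJ)/def2-TZVP, 20.4 kcal/mol: inside the allowance.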